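What sits on the reacting atoms? In `CO[B:2](OC)[CH2:8][CH:5]=[CH2:6]` the boron B2 carries two methoxy groups and the allyl chain, which is bound to it through C8. C8 is joined to C5, C5 and C6 share the double bond at the end of the chain, C5 carries one hydrogen and C6 carries two. In `[CH2:3]=[O:4]` the carbon C3 carries two hydrogens and is doubly bonded to O4. The drawn product is `C=CCCOB(OC)OC`.

What must change to get from one side to the other? C6-C3 forms, B2-O4 forms and C8-B2 breaks. C5-C8 rises to a double bond, while C6-C5 and O4-C3 each drop to a single bond. The reacting atoms form a ring of six atoms at the transition state.

Where, then, is the fork? Both paths share one labelled reaction, `CO[B:2](OC)[CH2:8][CH:5]=[CH2:6].[CH2:3]=[O:4]>>CO[B:2](OC)[O:4][CH2:3][CH2:6][CH:5]=[CH2:8]`. They go by two names, chair and boat, after the shape of that ring.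

What should separate two shapes that make and break the same bonds? The forecaster reasoned that the unsubstituted C3 and the unsubstituted allyl carbons would leave the decision to the cyclic array itself. It thought that the chair would keep the partly formed and breaking bonds staggered. It reasoned that the boat would bring C3 and its hydrogens into eclipsing proximity with the oxygen on boron, and it expected poorer overlap of the carbonyl lone pair with boron as well. The forecaster expected that the chair would have the lower barrier, and it judged that the margin would be small because the partners would lack substituents to amplify the torsional penalty of the boat.

Energies are given in electronic energy at ωB97M-V/def2-TZVP//B3LYP-D3(BJ)/def2-SVP in the gas phase, unless something else is named, and a barrier is counted from the separated molecules. The blind forecast that the chair path would have the lower barrier holds: the barrier in electronic energy above the separated molecules at ωB97M-V/def2-TZVP//B3LYP-D3(BJ)/def2-SVP in the gas phase on the boat path, 9.6 kcal/mol, is higher than that on the chair path, 2.1 kcal/mol. As to the size of the separation, the blind forecast of 3.0 kcal/mol for the gap by which the chair path would lie below the other, both barriers taken in electronic energy above the separated molecules at ωB97M-V/def2-TZVP//B3LYP-D3(BJ)/def2-SVP in the gas phase, came out 4.5 kcal/mol too small. In the calculation, the barrier in electronic energy above the separated molecules at ωB97M-V/def2-TZVP//B3LYP-D3(BJ)/def2-SVP in the gas phase of the boat path lies 7.5 kcal/mol above that of the chair path. The chair path is favoured over the boat path, of the paths computed.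

Can that verdict be trusted on one set of energies alone? The same two saddle points carry a second pair of barriers: the barrier in electronic energy above the separated molecules at B3LYP-D3(BJ)/def2-SVP in the gas phase on the boat path, 4.1 kcal/mol, is higher than that on the chair path, -2.3 kcal/mol. Both paths end at the same drawn product, and the next thing to ask about is the reaction energy. The reaction energy in electronic energy between the separate, relaxed molecules of the two sides at ωB97M-V/def2-TZVP//B3LYP-D3(BJ)/def2-SVP in the gas phase on the chair path, -49.2 kcal/mol, and that on the boat path, -49.2 kcal/mol, are about the same.

What do the structures of the two saddle points look like? One convention comes in here: the charges are IAO charges and the bond orders are of Wiberg's kind, in the IAO basis, at B3LYP-D3(BJ)/def2-SVP. The optimised chair structure has lengths of 2.40 Å for C6-C3 and 1.67 Å for B2-O4 and 1.69 Å for C8-B2 at the chair transition state. How far has each bond come there? At the chair transition state, B2-O4 is further along than C6-C3, and B2-O4 is further along than C8-B2 at the chair transition state.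

The same questions go to the boat. The optimised boat structure has lengths of 2.32 Å for C6-C3 and 1.59 Å for B2-O4 and 1.75 Å for C8-B2 at the boat transition state. At the boat transition state, C6-C3 is less advanced than B2-O4, and at the boat transition state, C8-B2 is less advanced than B2-O4.

Where do the two saddle points stand along their paths? The transition state is early in both paths. Can the charges tell them apart? The two paths are about the same in the charge on C6, the charge on C8, the charge on B2, the charge on O4 and the charge on C3, all at the transition state.

That leaves the distances, read side by side. For the bond between boron and oxygen, B2-O4 at the boat transition state, 1.59 Å, is shorter than that bond at the chair transition state, 1.67 Å. For the bond that breaks, C8-B2 at the chair transition state, 1.69 Å, is shorter than that bond at the boat transition state, 1.75 Å. For the new carbon-carbon bond, C6-C3 at the chair transition state, 2.40 Å, is longer than that bond at the boat transition state, 2.32 Å.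

Does the barrier go along with the C6-C3 distance at the transition state?

In this pair the lower barrier in electronic energy above the separated molecules at ωB97M-V/def2-TZVP//B3LYP-D3(BJ)/def2-SVP in the gas phase goes with the longer C6-C3 distance at the transition state.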